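What is the barrier of the step `Fc1c(F)c(F)c(/[CH:5]=[CH:2]/[CH2:9][O:7][C:8](C(F)(F)F)=[NH:4])c(F)c1F>>Fc1c(F)c(F)c([C@@H:5]([NH:4][C:8](C(F)(F)F)=[O:7])[CH:2]=[CH2:9])c(F)c1F`, and what becomes of that number when the level of theory changes?

The bond N4-C5 has to be made and the bond O7-C9 has to be broken. On the left of the drawing, N4 is the nitrogen double-bonded to C8, O7 is the oxygen that links C8 to the chain, C9 is the methylene carbon of that chain, and C5 is the alkene carbon that carries the pentafluorophenyl ring. C8 keeps its trifluoromethyl group on both sides. On the right of the drawing C8-O7 rises to a double bond and N4-C8 drops to a single bond, while C9-C2 rises to a double bond and C2-C5 drops to a single bond. So the carbon bearing the ring now holds the nitrogen, and C9 is the methylene end of the new alkene.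

As drawn, from left to right, this step is a [3,3]-sigmatropic rearrangement of an allylic imidate to an amide (the Overman type).

At the saddle point the reacting atoms form a ring of six atoms, in the chair shape. How high does that saddle point stand above the reactant? What happens to its height when the energies of the same structures are taken at other levels? And where does the path end relative to its start?

A barrier needs its terms named before it can be quoted. In what follows, here the level is ωB97M-V/def2-TZVP//B3LYP-D3(BJ)/def2-SVP in the gas phase, energies are told in electronic energy and a barrier is measured from the reactant at its lowest located minimum, save where something else is named. The calculation gives this step a barrier of 38.3 kcal/mol above the reactant at its lowest located minimum, in electronic energy at ωB97M-V/def2-TZVP//B3LYP-D3(BJ)/def2-SVP in the gas phase.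

Now the geometries stay fixed and only the energy evaluation changes. Level after level on the same structures (the saddle point and the minima on both sides, from B3LYP-D3(BJ)/def2-SVP), the barrier in electronic energy above the reactant at its lowest located minimum in the gas phase reads 32.9 kcal/mol at B3LYP-D3(BJ)/def2-SVP, 30.9 kcal/mol at B3LYP-D3(BJ)/6-31G(d), 31.7 kcal/mol at B3LYP-D3(BJ)/def2-TZVP, 41.4 kcal/mol at M06-2X/6-31G(d) and 38.3 kcal/mol at ωB97M-V/def2-TZVP.

The yardstick for each comparison is the level that produced the geometries. Against that yardstick, from B3LYP-D3(BJ)/def2-SVP to B3LYP-D3(BJ)/6-31G(d)//B3LYP-D3(BJ)/def2-SVP the barrier, counted from the reactant at its lowest located minimum, falls by 2.0 kcal/mol; both barriers are in electronic energy in the gas phase. Next, from B3LYP-D3(BJ)/def2-SVP to B3LYP-D3(BJ)/def2-TZVP//B3LYP-D3(BJ)/def2-SVP the barrier, counted from the reactant at its lowest located minimum, falls by 1.2 kcal/mol; both barriers are in electronic energy in the gas phase. Last in this series, from B3LYP-D3(BJ)/def2-SVP to M06-2X/6-31G(d)//B3LYP-D3(BJ)/def2-SVP the barrier, counted from the reactant at its lowest located minimum, rises by 8.5 kcal/mol; both barriers are in electronic energy in the gas phase.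

That leaves the other end of the path, the product with its new N4-C5 bond.

The step shows a -19.0 kcal/mol reaction energy between the minima at the two ends of the path, in electronic energy at B3LYP-D3(BJ)/def2-SVP in the gas phase.

The path ends with a -19.1 kcal/mol reaction energy between the minima at the two ends of the path, in electronic energy at ωB97M-V/def2-TZVP//B3LYP-D3(BJ)/def2-SVP in the gas phase.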